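The bonds to make and break stand in this drawing: `C/[CH:6]=[CH:1]\N.C=[C:9](C)[O:8]C>>C=[C:9](C)[CH:6](C)[CH:1](N)[O:8]C`. In this step a carbon-carbon bond forms, a carbon-oxygen bond forms, a carbon-oxygen bond breaks and a carbon-carbon double bond becomes a single bond; the steps of its class, steps that start from two molecules, taken from a public data set and computed anew, all share this pattern of bonds between the same elements. For the class it counts which bonds change and which of them share an atom, nothing else in the molecules; no member has more than 10 non-hydrogen atoms.

C9-C6 and O8-C1 have to be made, C9-O8 has to be broken, and C1-C6 drops to a single bond. Two small open-chain molecules come in. The first, `C/[CH:6]=[CH:1]\N`, is an enamine with three carbons in its chain. C1 carries the amino group and one hydrogen, C6 carries a methyl group and one hydrogen, and the two groups are drawn cis across the double bond C1-C6. The second, `C=[C:9](C)[O:8]C`, is an enol ether. Its C9 carries a methylene end, a methyl group and O8, and O8 carries a methyl group of its own. At the saddle point the reacting atoms C9, C6, C1 and O8 form a ring of four atoms. The product `C=[C:9](C)[CH:6](C)[CH:1](N)[O:8]C` is an open chain again, with C9-C6 and O8-C1 as its new bonds. C1 now bears the amino group, the methoxy group, one hydrogen and C6. C6 bears its methyl group, one hydrogen, C1 and C9. C9 bears the methylene end, a methyl group and C6. C1 and C6 are both stereocentres in this product, drawn with no configuration.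

In this class two molecules meet at the saddle point; level, geometries and harmonic frequencies: B3LYP-D3(BJ)/def2-SVP; ideal gases, 298.15 K, 1 atm each; barriers count from the separated molecules. Three terms lead from the electronic barrier to the free energy of activation: zero-point energy, thermal enthalpy, and minus the temperature times the entropy, each as a change. This step has an electronic barrier of 51.5 kcal/mol; in free energy it stands at 63.9 kcal/mol: a correction of +12.4 kcal/mol. By itself the entropy term is +13.2 kcal/mol: two molecules that moved freely are one unit at the saddle point, and that motion is now vibration. In the 170 steps counted for this class the median correction is +12.6 kcal/mol, four in five from +9.8 kcal/mol to +14.2 kcal/mol; this step's correction lies inside that range. An estimate for a further step of the class: its electronic barrier and 12.6 kcal/mol on top, give or take 2.8 kcal/mol; at least four counted steps in five bear that out. Here: 51.5 kcal/mol plus 12.6 kcal/mol makes 64.1 kcal/mol, against 63.9 kcal/mol computed: 0.2 kcal/mol apart, inside the margin.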